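What happens at the reacting atoms of this step, and what can be said about its barrier?

Start from the drawing, `O=C1CC[N+:4](=[CH2:2])[N-:7]1.CN(C)C(=O)[C:8]#[CH:6]>>CN(C)C(=O)[C:8]1=[CH:6][CH2:2][N:4]2CCC(=O)[N:7]21`, and look at what sits on and next to the reacting atoms.

As drawn, from left to right, this step is a 1,3-dipolar cycloaddition of an azomethine imine to an alkyne.

One molecule, `[CH2:2]=[N+:4]1CCC(=O)[N-:7]1`, is a five-membered ring that holds the adjacent nitrogens N4 and N7 and a ring carbonyl group. N4 carries the positive charge and is joined by a double bond to a methylene end, C2. N7 carries the negative charge and is bonded to the carbonyl carbon. The other molecule, `[CH:6]#[C:8]C(=O)N(C)C`, is a terminal alkyne: C6 bears a hydrogen, and C8 bears the dimethylamide group through its carbonyl carbon. Two bonds form: C2-C6 joins the methylene end to the hydrogen-bearing alkyne carbon, and N7-C8 joins the negatively charged nitrogen to the carbon that bears the amide. C2-N4 drops to a single bond. C6-C8, a triple bond in the alkyne, is a double bond in the product. Both formal charges are gone in `CN(C)C(=O)[C:8]1=[CH:6][CH2:2][N:4]2CCC(=O)[N:7]12`. There C2, C6, C8, N7 and N4 make up a second five-membered ring, which shares N4 and N7 with the original ring.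

One level serves throughout, B3LYP-D3(BJ)/def2-SVP, and the energies are electronic; a barrier is counted from the separated molecules; the structures are the gas-phase ones throughout, and a solvent model is laid on them in single-point calculations.

The barrier of this step is 4.3 kcal/mol in a conductor-like polarizable continuum model of acetonitrile, 3.5 kcal/mol in the SMD (solvation model based on density) continuum model of acetonitrile; the shift with the change of model is -0.8 kcal/mol.

Across the 207 steps counted in this class, the shifts centre on a median of -0.7 kcal/mol, with eight of ten inside -1.3 kcal/mol to -0.3 kcal/mol; this step, itself counted, lies within that span.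

Where a further step of this class comes in, the barrier in the conductor-like model of acetonitrile less 0.7 kcal/mol serves as the estimate of the one in the SMD model of acetonitrile, the margin being 0.6 kcal/mol, the span's greatest distance from the median; the margin takes up the spread of the shift: how near a continuum model comes to a real solvent is another matter; more than half of the median shift is margin here (0.6 kcal/mol of 0.7 kcal/mol): the direction carries to a further step, the size much less so.

Taking this step as the case, 4.3 kcal/mol less 0.7 kcal/mol is 3.6 kcal/mol; the calculation in the SMD model of acetonitrile gives 3.5 kcal/mol; the two lie 0.1 kcal/mol apart, inside the margin; with nothing taken off the gap would be 0.8 kcal/mol.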